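`COC(=O)[N:1]=[N+:6]=[N-:5].O=C[CH:4]=[CH2:8]>>COC(=O)[N:1]1[N:6]=[N:5][C@@H:4](C=O)[CH2:8]1`

`COC(=O)[N:1]=[N+:6]=[N-:5].C=CC[CH:4]=[CH2:8]>>C=CC[C@@H:4]1[N:5]=[N:6][N:1](C(=O)OC)[CH2:8]1`

Taken from left to right as drawn, the one reaction is a 1,3-dipolar cycloaddition of an azide to an alkene and so is the other.

The single change between the two structures is the group on C4: the formyl member carries a formyl group there, the allyl member an allyl group. On the left-hand side of each reaction stand two molecules: an azide, its chain of nitrogen atoms running N1, N6, N5, with a methyl ester group on N1 and formal charges on N6 and N5; and an alkene with a double bond between C4 and C8. On the right-hand side stands one molecule, built on a ring of five atoms: N1, N6, N5, C4 and C8. Two bonds are new on the right-hand side, N1-C8 and N5-C4, and they close that ring. No bond of the left-hand side is missing on the right-hand side: N1-N6 drops to a single bond, and C8-C4 drops to a single bond. The formal charges on N6 and N5 are gone. On both sides the changed group is bonded directly to C4, an atom whose bonds change. The atom of the group bonded to C4 is the carbonyl carbon in the formyl member and a methylene carbon in the allyl member.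

The four numbers rest on the structures optimised at B3LYP-D3(BJ)/def2-SVP, on which the harmonic frequencies are computed at the same level; the four reaction energies are computed at B3LYP-D3(BJ)/def2-SVP for the gas phase; lower means more negative or less positive, and a lower member is named only where the two differ by more than 1.0 kcal/mol; either member's reaction energy is a difference between the separate, relaxed molecules of the two sides: right-hand side less left-hand side; in the free energies the temperature is 298.15 K and each molecule is an ideal gas at 1 atm; two molecules end as one in both reactions: translation and rotation are given up for vibration, a loss of entropy that the free energy counts and the electronic energy does not. For the reaction energy in electronic energy the calculation returns -25.8 kcal/mol for the formyl member and -31.4 kcal/mol for the allyl member; the allyl member's reaction energy is the lower of the two, by 5.6 kcal/mol. The formyl member has a reaction energy of -9.5 kcal/mol in free energy, the allyl member one of -15.0 kcal/mol: a difference of 5.5 kcal/mol, and the allyl member lies lower. The difference, the allyl member's reaction energy less the formyl member's, is what a formal exchange would cost or give: the allyl member's reaction forwards together with the formyl member's backwards. From electronic energy to free energy, +16.3 kcal/mol is the shift of the formyl member's reaction energy and +16.4 kcal/mol that of the allyl member's; the difference reads -5.6 kcal/mol in electronic energy and -5.5 kcal/mol in free energy and so changes by 0.1 kcal/mol. Within the class (490 counted pairs from 505 reactions), the median sizes are 17.6 kcal/mol for the shift of a reaction energy and 0.4 kcal/mol for the change of a difference; in eight pairs out of ten the change stays at 0.7 kcal/mol or less; a lower member is named in electronic energy in 350 pairs; in free energy that member stays lower in 320, gives way in 1, and the call is too close in 29; this pair is part of that count. On a further pair from this class, take the difference as it stands in electronic energy and use that value in free energy: eight pairs out of ten stay within 0.7 kcal/mol; in 320 of the 350 ranked pairs the lower member stays the same; one reaction energy alone shifts by 17.6 kcal/mol in the median, at least double the 0.4 kcal/mol of a difference; what is measured is the change of the kind of energy, not the error of the harmonic treatment. The rule, applied to this pair, misses by 0.1 kcal/mol, within the 0.7 kcal/mol allowed; and the allyl member keeps the lower reaction energy from electronic energy to free energy.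

How often such an estimate holds was counted on some computed cases of the class; for further cases it may hold less often.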